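Student: when somebody quotes the barrier of this cycloaddition, which number do they mean?

Tutor: Start with the bonds. In `Br/[CH:4]=[CH:9]/[CH:8]=[CH2:6].COC(=O)[C:7](Br)=[CH2:3]>>COC(=O)[C@:7]1(Br)[C@H:4](Br)[CH:9]=[CH:8][CH2:6][CH2:3]1` two bonds form: C6-C3 is a new bond and C4-C7 is a new bond. C6-C8, C9-C4 and C3-C7 each drop to a single bond, and C8-C9 rises to a double bond. The diene is `C=C/C=C/Br`, its partner is `C=C(Br)C(=O)OC`, and the product `COC(=O)[C@@]1(Br)CCC=C[C@H]1Br` holds a ring of six carbon atoms. At the transition state the reacting atoms form a ring of six atoms, in the endo shape, with the diene s-cis. There is one saddle point. How high does it lie, in which kind of energy, and counted from where?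

We need a convention before any number: energies are given in electronic energy at ωB97M-V/def2-TZVP//B3LYP-D3(BJ)/def2-SVP in the gas phase, unless something else is named, and a barrier is counted from the separated molecules. With that convention, the computed value is a barrier of 15.7 kcal/mol in electronic energy above the separated molecules at ωB97M-V/def2-TZVP//B3LYP-D3(BJ)/def2-SVP in the gas phase.

Now we go through the kinds of energy in turn. With the vibrations at rest included, we have a barrier of 17.4 kcal/mol in electronic energy with zero-point energy above the separated molecules at ωB97M-V/def2-TZVP//B3LYP-D3(BJ)/def2-SVP in the gas phase. The thermal terms come next, and the calculation finds a barrier of 16.8 kcal/mol in enthalpy above the separated molecules at ωB97M-V/def2-TZVP//B3LYP-D3(BJ)/def2-SVP in the gas phase.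

The free energy of activation is the difference in free energy between the transition state and the chosen starting point, and it is the quantity that enters a rate constant. For this saddle point it comes out as a barrier of 31.2 kcal/mol in free energy (harmonic, 1 atm) above the separated molecules at ωB97M-V/def2-TZVP//B3LYP-D3(BJ)/def2-SVP in the gas phase. The size of this change can be read on the geometry's own level, where going from electronic energy to free energy (harmonic, 1 atm) at B3LYP-D3(BJ)/def2-SVP in the gas phase raises the barrier, counted from the separated molecules, by 15.5 kcal/mol. Treating the low modes differently leaves us with a barrier of 31.9 kcal/mol in free energy (low modes after Grimme, 1 atm) above the separated molecules at ωB97M-V/def2-TZVP//B3LYP-D3(BJ)/def2-SVP in the gas phase. Changing the standard state as well brings us to a barrier of 30.1 kcal/mol in free energy (low modes after Grimme, 1 M) above the separated molecules at ωB97M-V/def2-TZVP//B3LYP-D3(BJ)/def2-SVP in the gas phase.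

What remains is the starting point of the count. The two partners form a complex on the way to the saddle point, and that complex is a zero of its own. Counted from it, the same saddle point has a barrier of 19.2 kcal/mol in electronic energy above the complex of the two partners at ωB97M-V/def2-TZVP//B3LYP-D3(BJ)/def2-SVP in the gas phase. In free energy from that same zero the model yields a barrier of 22.1 kcal/mol in free energy (low modes after Grimme, 1 M) above the complex of the two partners at ωB97M-V/def2-TZVP//B3LYP-D3(BJ)/def2-SVP in the gas phase. How far apart do the two zeros lie on the level of the geometry? There, counted from the complex of the two partners the barrier in electronic energy at B3LYP-D3(BJ)/def2-SVP in the gas phase is 5.6 kcal/mol higher than counted from the separated molecules. The depth of the complex is no sharp number here: in a double-zeta basis close partners borrow each other's basis functions, and that lowers both the complex and the transition state by a few kcal/mol against the separated molecules.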